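Which bonds have to be made and broken between the labelled atoms of `C[C:4]#[N+:6][N-:2][C:5](OC(F)(F)F)=[CH2:8]>>C[C:4]1=[N:6][N:2]=[C:5](OC(F)(F)F)[CH2:8]1`? The step drawn here, read from left to right, is a 1,5-electrocyclisation of an N-vinyl nitrile imine. One bond forms, C4-C8, and none breaks as drawn; every other change is a change of bond order. The reactant is an open chain of five atoms, running C4, N6, N2, C5, C8, and it is neutral overall, with a formal positive charge on N6 and a formal negative charge on N2. C4 is joined to N6 by a triple bond and carries a methyl group as its one other substituent. N6 is singly bonded to N2, which bears no hydrogen and is singly bonded to C5. C5 carries a trifluoromethoxy group, attached through its oxygen, and is joined by a double bond to C8, a methylene end with two hydrogens. The two ends of the chain are C4 and C8, and the new bond C4-C8 joins them. C4-N6 drops to a double bond. N2-C5 rises to a double bond. C5-C8 drops to a single bond. N2-N6 is drawn as a single bond on both sides of the arrow. The product is a five-membered ring of three carbons and two adjacent nitrogens, free of formal charges, in which C8 is a ring methylene bonded to both C4 and C5, while C4 bears the methyl group and C5 the trifluoromethoxy group. The geometries come from B3LYP-D3(BJ)/def2-SVP; the barriers, electronic energies in the gas phase, count from the reactant at its lowest located minimum. Between B3LYP-D3(BJ)/def2-SVP and ωB97M-V/def2-TZVP this step's barrier moves by -3.3 kcal/mol: from 18.3 kcal/mol to 15.0 kcal/mol. In its class, 100 steps computed alike, the same change comes to -3.4 kcal/mol in the median and to between -4.6 kcal/mol and -2.9 kcal/mol in eight of ten: this step lies inside that span. The barrier at B3LYP-D3(BJ)/def2-SVP with the class's median added came within 1.2 kcal/mol of the barrier at ωB97M-V/def2-TZVP in eight of ten or more of these steps: allow for as much on a next step of the class. For this step the sum is 14.9 kcal/mol and the barrier at ωB97M-V/def2-TZVP 15.0 kcal/mol: 0.1 kcal/mol apart, within the allowance; without the median added the miss is 3.3 kcal/mol; this step is one of the 100 steps counted.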